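The bonds to track in `[BH3-:1][NH3+:4].C[C:8](C)=[N:6]c1ccc(Br)cc1>>[BH2:1][NH2:4].C[CH:8](C)[NH:6]c1ccc(Br)cc1`: H4-N6 and H1-C8 form, H4-N4 and B1-H1 break. As drawn, from left to right, this step is a transfer of two hydrogens from an amine borane to an imine.

Left side, one molecule at a time. The amine borane has a boron, B1, and a nitrogen, N4, joined by a single bond, B1-N4. B1 carries three hydrogens and a formal minus charge; N4 carries three hydrogens and a formal plus charge. Two of those six hydrogens are named here: H1 on B1 and H4 on N4. The other two on each atom stay where they are.

The imine has a double bond, C8-N6. C8 carries two methyl groups and no hydrogen. N6 carries a six-membered benzene ring and no hydrogen, and that ring has a bromine para to N6. The ring, the bromine and the methyl groups take part in none of the bonds to track.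

So the two named hydrogens cross between the molecules: H1 passes from B1 to C8, and H4 passes from N4 to N6. The atoms that give up a hydrogen are neighbours, B1 and N4, and the atoms that take one are neighbours too, C8 and N6. C8-N6 drops to a single bond.

In the products, C8 bears the former H1 beside its two methyl groups, and N6 bears the former H4 beside C8 and the ring, a secondary amine. B1 and N4 each bear two hydrogens, and both formal charges are gone; B1-N4 is drawn with a single line on both sides.

On geometries from B3LYP-D3(BJ)/def2-SVP throughout: electronic energies in the gas phase, with barriers from the separated molecules. The barrier of this step: 10.8 kcal/mol at M06-2X/def2-TZVP; 12.4 kcal/mol at ωB97M-V/def2-TZVP; the move, +1.6 kcal/mol. For that change the class's median is +1.5 kcal/mol over 52 steps computed alike; eight of ten lie between +0.8 kcal/mol and +2.1 kcal/mol; this step lies inside that span. The barrier at M06-2X/def2-TZVP with the class's median added came within 0.7 kcal/mol of the barrier at ωB97M-V/def2-TZVP in eight of ten or more of these steps: allow for as much on a next step of the class. On this step itself 10.8 kcal/mol with the median added gives 12.3 kcal/mol, 0.1 kcal/mol from the 12.4 kcal/mol at ωB97M-V/def2-TZVP: within that allowance; without the median added the miss is 1.6 kcal/mol; this step is itself among the 52 steps counted.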